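`COC(=O)[C:1](C#N)=[N+:6]=[N-:5].CC[C:9](C)=[S:4]`

An ester group and a cyano group sit on C1, the carbon of the diazo unit in `COC(=O)[C:1](C#N)=[N+:6]=[N-:5]`. A methyl group and an ethyl group sit on C9, the thiocarbonyl carbon of `CC[C:9](C)=[S:4]`, and S4 is its partner in the carbon-sulfur double bond.

What stands on the other side of the arrow? One molecule stands there, `CC[C@:9]1(C)[N:5]=[N:6][C@@:1](C#N)(C(=O)OC)[S:4]1`.

The step drawn here, read from left to right, is a 1,3-dipolar cycloaddition of a diazo compound to a thiocarbonyl group.

Which bonds are new? Two bonds form. C1-S4 joins the diazo carbon to the sulfur, and N5-C9 joins the end nitrogen of the diazo unit to the thiocarbonyl carbon. The new ring has five members: one sulfur, two nitrogens and two carbons.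

Which bonds are gone? No drawn connection between two atoms breaks, but two double bonds are lost as double bonds. C1-N6 drops to a single bond, and S4-C9 drops to a single bond.

What becomes of the formal charges? The diazo unit is drawn with a plus charge on N6 and a minus charge on N5. The product is drawn with no formal charge on any atom.

What do the two carbons become? C1 and C9 are both drawn as stereocentres in the product, each with its configuration specified.

A single level serves throughout, B3LYP-D3(BJ)/def2-SVP in the gas phase, for geometries and harmonic frequencies too; for both reaction energies the reactant side's energy is taken off the product side's: a difference between the separate, relaxed molecules of the two sides; throughout this class two molecules become one. In electronic energy the reaction energy is -19.9 kcal/mol, with zero-point energy -17.4 kcal/mol: this step's correction comes to +2.5 kcal/mol. Zero-point energy is what vibrations hold even at absolute zero; where two molecules join, part of their translation and rotation turns into new vibrations, which add to the product side's zero-point energy. For the 22,029 computed steps of whatever class in which two molecules become one, the largest with 28 non-hydrogen atoms, the corrections centre on a median of +4.5 kcal/mol, with four in five between +3.4 kcal/mol and +5.6 kcal/mol; without a class to go by, the estimate is the electronic reaction energy plus 4.5 kcal/mol, give or take 1.1 kcal/mol. That margin comes from the classes counted, most of them cycloadditions, and holds less often outside them. In this class by itself 71 steps are counted: a median correction of +4.0 kcal/mol, with four in five from +3.4 kcal/mol to +4.7 kcal/mol; the step told here stands under that range. The finer rule puts the reaction energy with zero-point energy of a further step of the class at its electronic reaction energy plus 4.0 kcal/mol, margin 0.7 kcal/mol (how far that range reaches from its median); both margins are on the correction between the two kinds of energy, neither on the level's own error. Here the rule by the count of molecules yields -15.4 kcal/mol and the calculation -17.4 kcal/mol: a gap of 2.0 kcal/mol, outside that rule's margin of 1.1 kcal/mol. The class's rule on this step: -19.9 kcal/mol plus 4.0 kcal/mol gives -15.9 kcal/mol, 1.5 kcal/mol from the computed -17.4 kcal/mol, outside the class's margin of 0.7 kcal/mol; here the class's rule comes nearer.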